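`COC(=O)[C:1](S(C)(=O)=O)=[N+:6]=[N-:4].CO[C:3]#[CH:2]`

Two bonds have to be made, C1-C3 and N4-C2, in the reaction `COC(=O)[C:1](S(C)(=O)=O)=[N+:6]=[N-:4].CO[C:3]#[CH:2]>>COC(=O)[C@:1]1(S(C)(=O)=O)[N:6]=[N:4][CH:2]=[C:3]1OC`. No bond has to be broken outright. C1-N6 drops to a single bond, and C3-C2 drops to a double bond. On the left, `COC(=O)[C:1](S(C)(=O)=O)=[N+:6]=[N-:4]` carries an ester group, a methylsulfonyl group and the diazo unit on C1; N6 is bonded to C1, and N4 is the terminal nitrogen. In `CO[C:3]#[CH:2]`, C3 bears the methoxy group and C2 bears the hydrogen. As drawn, from left to right, this step is a 1,3-dipolar cycloaddition of a diazo compound to an alkyne.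

The product `COC(=O)[C@:1]1(S(C)(=O)=O)[N:6]=[N:4][CH:2]=[C:3]1OC` holds a five-membered ring. That ring runs from C1 through N6, N4, C2 and C3 back to C1, so the two partners are joined at both ends. C1 has three neighbours on the left and four on the right: the ester carbon, the sulfur, N6 and now C3. N4 has one neighbour on the left, N6, and two on the right, N6 and C2. C2 keeps its hydrogen, and C3 keeps its methoxy group. The formal charges on N6 and N4 are gone on the right, where N6-N4 is drawn as a double bond, as it is on the left.

The drawings leave the path between these structures open, and for that the calculation takes over. The level is B3LYP-D3(BJ)/def2-SVP in the gas phase and the energies are given in electronic energy, unless something else is named; a barrier is counted from the complex of the two partners. Charges are IAO charges and bond orders are Wiberg bond orders in the IAO basis.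

Where does the transition state lie? The transition state lies at 32% of the stretch of the path in which the bonds change. Judged by how far the bond changes have come, the transition state is early. How far have C1-C3 and N4-C2 come at that point? 32% into the stretch of the path in which the bonds change, the electronic energy at B3LYP-D3(BJ)/def2-SVP in the gas phase stands at 23.9 kcal/mol above the complex of the two partners; C1-C3 is 2.24 Å long (bond order 0.29), N4-C2 is 2.23 Å long (0.29).

How high is the barrier? The calculation gives a barrier of 23.9 kcal/mol in electronic energy above the complex of the two partners at B3LYP-D3(BJ)/def2-SVP in the gas phase. Beside it stands a barrier of 27.1 kcal/mol in electronic energy above the complex of the two partners at ωB97M-V/def2-TZVP//B3LYP-D3(BJ)/def2-SVP in the gas phase.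

Do C1-C3 and N4-C2 change together or one after the other? Along the path the bonds change in one stage. Where on the stretch is each of these two bonds half changed? C1-C3 is half changed at 47% of the stretch of the path in which the bonds change; N4-C2 is half changed at 52% of that stretch.

The next look goes to C1-C3 and N4-C2 once more, now with C1 and C3 joined in the ring as drawn on the right. 99% into the stretch of the path in which the bonds change, the electronic energy at B3LYP-D3(BJ)/def2-SVP in the gas phase stands at 33.5 kcal/mol below the complex of the two partners; C1-C3 is 1.57 Å long (bond order 0.95), N4-C2 is 1.50 Å long (1.06). The point at 99% of that stretch is not the path's end: its energy stands 11.9 kcal/mol above the minimum at the product end of the path. The step has a reaction energy in electronic energy between the minima at the two ends of the path at B3LYP-D3(BJ)/def2-SVP in the gas phase that comes to -45.4 kcal/mol.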